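Take the structures at their word before asking anything of them: `Fc1ccc([N:8]=[N+:6]=[N-:7])cc1.C1COC(C[C:1]#[CH:3])O1>>Fc1ccc(-[n:8]2[n:6][n:7][c:1](CC3OCCO3)[cH:3]2)cc1`. N8, one end of the azide, carries the benzene ring, and the fluorine stands para to N8 on that ring. N7, the other end of the azide, has N6 as its only neighbour. C3 is the end carbon of the alkyne and bears a hydrogen. C1 is the inner alkyne carbon; it bears a methylene group, and that methylene joins a five-membered ring with two oxygens in it. In the product N8 is bonded to C3 and N7 to C1, so N8-C3 and N7-C1 are the two new bonds. The step drawn here, read from left to right, is a 1,3-dipolar cycloaddition of an azide to an alkyne.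

What has to be known about the geometry behind any barrier? The saddle point and the minima on both sides were optimised at B3LYP-D3(BJ)/def2-SVP in the gas phase, and at that saddle point the reacting atoms form a ring of five atoms. Every other level here is a single point on those geometries. That leaves three questions. How high is the barrier at the geometry's own level? What does each single point give for this saddle point? And how far does each of those numbers stand from the geometry's own?

Unless the sentence names something else, read every energy as electronic energy at B3LYP-D3(BJ)/def2-SVP in the gas phase and every barrier as measured from the separated molecules. The calculation gives a 14.8 kcal/mol barrier above the separated molecules, in electronic energy at B3LYP-D3(BJ)/def2-SVP in the gas phase. A sceptic asks next what a different basis set returns on these geometries, and one single point answers with a 13.3 kcal/mol barrier above the separated molecules, in electronic energy at B3LYP-D3(BJ)/6-31G(d)//B3LYP-D3(BJ)/def2-SVP in the gas phase. Keeping that basis set and exchanging the rest of the level brings an 18.9 kcal/mol barrier above the separated molecules, in electronic energy at M06-2X/6-31G(d)//B3LYP-D3(BJ)/def2-SVP in the gas phase. The remaining single point, with a third basis set, comes to a 20.7 kcal/mol barrier above the separated molecules, in electronic energy at M06-2X/6-311+G(d,p)//B3LYP-D3(BJ)/def2-SVP in the gas phase.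

What separates the two ends of the step? The geometry's own level has a reaction energy that comes to -73.3 kcal/mol between the separate, relaxed molecules of the two sides, in electronic energy at B3LYP-D3(BJ)/def2-SVP in the gas phase. Taking the single points in the same sequence, the first returns a reaction energy that comes to -75.0 kcal/mol between the separate, relaxed molecules of the two sides, in electronic energy at B3LYP-D3(BJ)/6-31G(d)//B3LYP-D3(BJ)/def2-SVP in the gas phase. The second yields a reaction energy that comes to -78.2 kcal/mol between the separate, relaxed molecules of the two sides, in electronic energy at M06-2X/6-31G(d)//B3LYP-D3(BJ)/def2-SVP in the gas phase. The third stands at a reaction energy that comes to -72.3 kcal/mol between the separate, relaxed molecules of the two sides, in electronic energy at M06-2X/6-311+G(d,p)//B3LYP-D3(BJ)/def2-SVP in the gas phase.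

Now the remaining question, for the barrier of this one saddle point, with the levels in that sequence again. For the first single point, with B3LYP-D3(BJ)/def2-SVP as the reference, B3LYP-D3(BJ)/6-31G(d)//B3LYP-D3(BJ)/def2-SVP gives a barrier, counted from the separated molecules, that is 1.5 kcal/mol lower, in electronic energy in the gas phase. For the second, with B3LYP-D3(BJ)/def2-SVP as the reference, M06-2X/6-31G(d)//B3LYP-D3(BJ)/def2-SVP gives a barrier, counted from the separated molecules, that is 4.1 kcal/mol higher, in electronic energy in the gas phase. For the third, with B3LYP-D3(BJ)/def2-SVP as the reference, M06-2X/6-311+G(d,p)//B3LYP-D3(BJ)/def2-SVP gives a barrier, counted from the separated molecules, that is 5.9 kcal/mol higher, in electronic energy in the gas phase.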